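Question: how high is the barrier, how long are the two forming bonds at the saddle point, and where on the path does the saddle point lie, when `[CH:1]#[N+:6][CH2-:9]` adds to `[CH2:4]=[C:7](C)S(C)(=O)=O` to give `C[C@]1(S(C)(=O)=O)C=NCC1`?

On seeing the structures, the forecaster thought of a cycloaddition in which a three-atom unit closes a ring with an alkene. The forecaster reasoned that the negative charge of the three-atom unit would sit mainly on its terminal methylene carbon, C9. It reasoned that the methylsulfonyl group on C7 should pull electron density out of the double bond, so that the unsubstituted end, C4, would be the end open to attack. To the forecaster, the contact of C9 with C4 should therefore be the stronger one in the approach, and it expected this contact to be the closer of the two at the transition state. The other contact joins C1 to C7. The forecaster argued that C7 would be turning into a carbon with four carbon or sulfur neighbours and that the orbital overlap there should be weaker, so that C1-C7 was expected to be clearly the more stretched of the pair. On the energy, the forecaster judged that the filled frontier orbital of the three-atom unit should lie close to the empty orbital of the sulfonyl alkene, so that the climb would cost little. It reasoned further that trading two pi bonds for two sigma bonds in a new ring should release much energy, and that this should push the transition state toward the reactant side.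

Now the structures as drawn, and then the calculation. To fix the names, partner A is `[CH:1]#[N+:6][CH2-:9]`, which bears C1, N6 and C9, and partner B is `[CH2:4]=[C:7](C)S(C)(=O)=O`, which bears C4 and C7. Two bonds form, C1-C7 and C9-C4, and the product holds a five-membered ring made of C1, N6, C9, C4 and C7. In that ring C7 carries both the methyl group and the methylsulfonyl group, C7-C4 drops to a single bond, and C1-N6 drops from a triple to a double bond.

The geometry comes before the energy. The optimised saddle point has C1-C7 measuring 2.44 Å at the transition state. On this distance, the forecast of 2.55 Å for C1-C7 is 0.11 Å longer than the calculated value and counts as a hit. The second contact in the same structure appears as C9-C4 measuring 2.48 Å. The forecast of 2.20 Å for C9-C4 is 0.28 Å shorter than the calculated value. The guess that C1-C7 would be clearly the longer contact does not hold, as the lengths come out nearly equal. For reference, the ring once closed shows C1-C7 measuring 1.53 Å at the product end of the path and C9-C4 measuring 1.55 Å.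

The frontier orbitals of the two partners are the next thing to ask about. In the computed orbital energies, the gap from the HOMO of partner B to the LUMO of partner A at B3LYP-D3(BJ)/def2-SVP, 7.3 eV, is larger than the gap from the HOMO of partner A to the LUMO of partner B at B3LYP-D3(BJ)/def2-SVP, 4.8 eV. Charges and bond orders come next, and they need a word on their kind: the charges are IAO charges and the bond orders are of Wiberg's kind, in the IAO basis, at B3LYP-D3(BJ)/def2-SVP. As to the flow of charge between the two molecules, partner A has given up 0.16 e of charge at the transition state.

For the energies a convention is needed: the level is ωB97M-V/def2-TZVP//B3LYP-D3(BJ)/def2-SVP in the gas phase and the energies are given in electronic energy with zero-point energy, unless something else is named; a barrier is counted from the separated molecules. The cost of bringing the two molecules to the saddle point comes out as a barrier in electronic energy with zero-point energy above the separated molecules at ωB97M-V/def2-TZVP//B3LYP-D3(BJ)/def2-SVP in the gas phase that comes to 2.1 kcal/mol. Set against that number, the blind forecast of 6.5 kcal/mol for the barrier in electronic energy with zero-point energy above the separated molecules at ωB97M-V/def2-TZVP//B3LYP-D3(BJ)/def2-SVP in the gas phase lies 4.4 kcal/mol over the calculated value. The ring closure as a whole has a reaction energy of -71.2 kcal/mol in electronic energy with zero-point energy between the separate, relaxed molecules of the two sides at ωB97M-V/def2-TZVP//B3LYP-D3(BJ)/def2-SVP in the gas phase.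

What remains is the place of the saddle point on the path, which is read from the bond orders. Among the two new bonds, C1-C7 stands at 20% of its change in bond order at the transition state, and C9-C4 stands at 24% of its change in bond order. The alkene bond keeps a bond order of 1.67 for C7-C4. Regarding the position, the blind forecast that the transition state would be early holds: the saddle point is early.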